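The ring of atoms in which the bonds change belongs to this reaction: `Br[C:3]#[N+:7][O-:2].CN(C)C(=O)[C:5]#[N:8]>>CN(C)C(=O)[c:5]1[o:2][n:7][c:3](Br)[n:8]1`. At the saddle point that ring has five reacting atoms: C3, N7, O2, C5 and N8.

The step drawn here, read from left to right, is a 1,3-dipolar cycloaddition of a nitrile oxide to a nitrile.

What is the first molecule? It is `Br[C:3]#[N+:7][O-:2]`, the nitrile oxide, a short chain that runs from the bromine through C3 and N7 to O2. C3 bears the bromine and is joined to N7 by a triple bond. N7 carries a formal positive charge, and O2, at the end of the chain, carries a formal negative charge.

What is the second molecule? It is `CN(C)C(=O)[C:5]#[N:8]`, the nitrile. Its cyano group is the triple bond between C5 and N8. C5 also bears the dimethylamide group, joined through the carbonyl carbon, and the nitrogen of that group bears two methyl groups. N8 is bonded to C5 alone.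

Which new bonds join the two molecules? Two bonds form. C3-N8 forms between the carbon of the nitrile oxide and the nitrogen of the nitrile. O2-C5 forms between the oxygen of the nitrile oxide and the carbon of the nitrile.

What becomes of the bonds already there? The triple bond C3-N7 becomes a double bond, and the triple bond N8-C5 becomes a double bond as well. N7-O2 is drawn as a single bond on each side of the reaction.

What is new in the product? The product `CN(C)C(=O)[c:5]1[n:8][c:3](Br)[n:7][o:2]1` holds a new ring, with the bromine on C3 and the dimethylamide group on C5, and the formal charges on N7 and O2 are gone.

B3LYP-D3(BJ)/def2-SVP, gas phase, for energies, geometries and harmonic frequencies alike; in this class two molecules meet at the saddle point, and both barriers count from the separated molecules.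

Vibrations keep half a quantum each even at absolute zero: the zero-point energy; its change on the way to the saddle point goes into the barrier.

The barrier goes from 7.1 kcal/mol in electronic energy to 7.5 kcal/mol with zero-point energy: by +0.4 kcal/mol.

Over 56 counted reactions of the class: a median of +0.7 kcal/mol, +0.4 kcal/mol to +1.2 kcal/mol for four in five.

Adding 0.7 kcal/mol to the electronic barrier of each of these reactions gave the one with zero-point energy to within 0.5 kcal/mol in at least four cases in five: the margin to keep.

Here: 7.8 kcal/mol by the sum, 7.5 kcal/mol by the calculation: 0.3 kcal/mol apart, inside the margin.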